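`C=CC[N+:9](=[CH2:6])[O-:2].C/[CH:1]=[CH:8]/C`

Are C6-C1 and O2-C8 the bonds you have to make, and what becomes of C6-N9 and C1-C8? Read it from the step as drawn: `C=CC[N+:9](=[CH2:6])[O-:2].C/[CH:1]=[CH:8]/C>>C=CC[N:9]1[CH2:6][C@@H:1](C)[C@H:8](C)[O:2]1`. As drawn, from left to right, this step is a 1,3-dipolar cycloaddition of a nitrone to an alkene.

What do you have on the left? The nitrone is an open-chain molecule with a formal positive charge on N9. Three groups sit on that nitrogen: O2, which has the formal negative charge; the methylene carbon C6, joined to N9 by a double bond; and an allyl group. Its partner is an alkene, trans as drawn, with a double bond between C1 and C8, and each of these two carbons carries one methyl group and one hydrogen.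

What is new on the right? C6-C1 forms between the methylene carbon and one alkene carbon, and O2-C8 forms between the oxygen and the other. And what is gone? The two double bonds: C6-N9 drops to a single bond, and C1-C8 drops to a single bond. The product is one neutral molecule, an isoxazolidine, whose five-membered ring runs N9, C6, C1, C8, O2. The formal charges on N9 and O2 are gone, and C1 and C8 are stereocentres.

By reaction energy is meant the difference between the separate, relaxed molecules of the two sides; the two levels differ in how the energy is computed, not in the structures: the geometries are those of B3LYP-D3(BJ)/def2-SVP; the energies are electronic, in the gas phase. From B3LYP-D3(BJ)/def2-SVP to ωB97M-V/def2-TZVP this step's reaction energy goes from -31.8 kcal/mol to -35.6 kcal/mol: a shift of -3.8 kcal/mol. Within the class, over 482 counted steps, the median shift is -3.8 kcal/mol and eight of ten fall between -6.0 kcal/mol and -2.4 kcal/mol; this step is among those counted and lies inside that span. For a further step of this class, take 3.8 kcal/mol off the value at B3LYP-D3(BJ)/def2-SVP, and the result estimates that step's reaction energy at ωB97M-V/def2-TZVP, with a margin of 2.2 kcal/mol, as far as that span reaches from the median; such a margin covers the move from one level to the other and says nothing of the error left at the second. On this step -31.8 kcal/mol less 3.8 kcal/mol gives -35.6 kcal/mol, which is the value computed at ωB97M-V/def2-TZVP to the tenth.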